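The step under study is `C[C:5](=O)[O:6][N-:8][C:1](=[O:7])[C:4]1(c2ccoc2)CCC1>>C[C:5](=O)[O-:6].c1cc([C:4]2([N:8]=[C:1]=[O:7])CCC2)co1`. The drawn anion holds a four-membered carbon ring and a furan ring. C4 belongs to the carbon ring; it also carries the furan ring through one of that ring's carbons and is bonded to the carbonyl carbon C1. C1 bears O7 and links C4 to N8. N8 carries the formal negative charge and has O6 as its second neighbour. O6 is in turn bonded to C5, the carbonyl carbon of an acetyl group. The step drawn here, read from left to right, is a Lossen rearrangement of an O-acyl hydroxamate anion to an isocyanate and a carboxylate ion.

The drawing names the bonds at stake: C4-N8 forms, while C4-C1 and N8-O6 break, and C1-N8 rises to a double bond. Does an intermediate stand between the two ends, or does one saddle point carry all of these changes? The path has a single stage. At that saddle point, the optimised structure has 2.15 Å for C4-N8 and 1.78 Å for C4-C1 and 2.12 Å for N8-O6 at the transition state. Beside these distances stand a C4-C1 distance of 1.54 Å and an N8-O6 distance of 1.46 Å at the reactant end of the path, and a C4-N8 distance of 1.45 Å at the product end of the path.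

How far has each bond come? Bond orders are Wiberg bond orders in the IAO basis and charges are IAO charges, at B3LYP-D3(BJ)/ma-def2-SVP (with p functions on hydrogen). C4-N8 stands at 23% of its change in bond order at the transition state, C4-C1 stands at 44% of its change in bond order, and N8-O6 stands at 70% of its change in bond order. Of the two breaking bonds, the bond order of N8-O6 at the transition state, 0.27, is smaller than that of C4-C1, 0.52. Around C1, the structure has a bond order of 1.78 for C1-N8 at the transition state and a bond order of 1.58 for C1-O7. Which bond trails the others? Along the path C4-N8 lags behind N8-O6, and along the path C4-N8 lags behind C4-C1. Where between the two ends does the saddle point lie? The three forming and breaking bonds have made 45% of their change in bond order on average at the transition state, and this is a central transition state.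

Where does the negative charge go as N8-O6 breaks? The leaving oxygen has -0.28 e on O6 at the reactant end of the path and -0.57 e on O6 at the transition state. The nitrogen has -0.40 e on N8 at the reactant end of the path and -0.32 e on N8 at the transition state.

How high is the climb to this structure? Unless something else is named, barriers are counted from the minimum at the reactant end of the path and given in electronic energy, in a conductor-like polarizable continuum model of water, at ωB97M-V/def2-TZVP//B3LYP-D3(BJ)/ma-def2-SVP (with p functions on hydrogen); the geometries were optimised in that medium too. The calculation gives a barrier that comes to 29.5 kcal/mol in electronic energy above the minimum at the reactant end of the path at ωB97M-V/def2-TZVP//B3LYP-D3(BJ)/ma-def2-SVP (with p functions on hydrogen) in a conductor-like polarizable continuum model of water. Where does the step end, with the carboxylate ion and the isocyanate formed? The path closes with a -31.4 kcal/mol reaction energy in electronic energy between the minima at the two ends of the path at ωB97M-V/def2-TZVP//B3LYP-D3(BJ)/ma-def2-SVP (with p functions on hydrogen) in a conductor-like polarizable continuum model of water.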